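The ring of atoms in which the bonds change can be read off the reaction as drawn, `C[N:3]=[N+:5]=[N-:2].C[C:7]#[C:4]c1ccc(Cl)cc1>>C[n:3]1[n:5][n:2][c:4](-c2ccc(Cl)cc2)[c:7]1C`. It holds five atoms: N3, N5 and N2 of the azide chain, and C4 and C7 of the alkyne. As drawn, from left to right, this step is a 1,3-dipolar cycloaddition of an azide to an alkyne. N3 carries a methyl group, C7 carries a second methyl group, and C4 carries the chlorophenyl ring. Two bonds form, N3-C7 and N2-C4, and they close that ring.

How high is the saddle point between these two ends? Which number carries the name of the barrier when the kind of energy changes, and from which starting point is the climb counted?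

Unless something else is named, an energy here is an electronic energy at ωB97M-V/def2-TZVP on geometries from B3LYP-D3(BJ)/def2-SVP in the gas phase, and a barrier is counted from the separated molecules. The step faces a barrier of 21.8 kcal/mol at ωB97M-V/def2-TZVP//B3LYP-D3(BJ)/def2-SVP in the gas phase, in electronic energy, above the separated molecules. Zero-point energy comes next, with a barrier of 22.6 kcal/mol at ωB97M-V/def2-TZVP//B3LYP-D3(BJ)/def2-SVP in the gas phase, in electronic energy with zero-point energy, above the separated molecules. Enthalpy then brings a barrier of 22.1 kcal/mol at ωB97M-V/def2-TZVP//B3LYP-D3(BJ)/def2-SVP in the gas phase, in enthalpy, above the separated molecules. Free energy brings a barrier of 35.6 kcal/mol at ωB97M-V/def2-TZVP//B3LYP-D3(BJ)/def2-SVP in the gas phase, in free energy (harmonic, 1 atm), above the separated molecules. A separate treatment of the low modes gives a barrier of 35.8 kcal/mol at ωB97M-V/def2-TZVP//B3LYP-D3(BJ)/def2-SVP in the gas phase, in free energy (low modes after Grimme, 1 atm), above the separated molecules. A standard state names the pressure or the concentration at which each dissolved species is taken when its free energy is quoted. The two treatments, taken at the concentration-based state, give a barrier of 33.7 kcal/mol at ωB97M-V/def2-TZVP//B3LYP-D3(BJ)/def2-SVP in the gas phase, in free energy (harmonic, 1 M), above the separated molecules and a barrier of 33.9 kcal/mol at ωB97M-V/def2-TZVP//B3LYP-D3(BJ)/def2-SVP in the gas phase, in free energy (low modes after Grimme, 1 M), above the separated molecules.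

From where is this climb counted? Every number so far starts from the separated molecules. The two partners also form a complex, a minimum at the reactant end of the path, and that minimum is a starting point of its own. With the complex as zero, the step faces a barrier of 26.6 kcal/mol at ωB97M-V/def2-TZVP//B3LYP-D3(BJ)/def2-SVP in the gas phase, in electronic energy, above the complex of the two partners. Enthalpy from this zero brings a barrier of 25.6 kcal/mol at ωB97M-V/def2-TZVP//B3LYP-D3(BJ)/def2-SVP in the gas phase, in enthalpy, above the complex of the two partners. Free energy from this zero brings a barrier of 29.5 kcal/mol at ωB97M-V/def2-TZVP//B3LYP-D3(BJ)/def2-SVP in the gas phase, in free energy (harmonic, 1 atm), above the complex of the two partners, and the low-mode treatment gives a barrier of 28.3 kcal/mol at ωB97M-V/def2-TZVP//B3LYP-D3(BJ)/def2-SVP in the gas phase, in free energy (low modes after Grimme, 1 atm), above the complex of the two partners.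

Where does the step lead? The step has a -69.5 kcal/mol reaction energy at ωB97M-V/def2-TZVP//B3LYP-D3(BJ)/def2-SVP in the gas phase, in electronic energy, between the minima at the two ends of the path. The calculation also gives a -66.8 kcal/mol reaction energy at B3LYP-D3(BJ)/def2-SVP in the gas phase, in electronic energy, between the minima at the two ends of the path.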